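`[O:5]=[c:3]1c([c:6]([OH:10])[c:8]1-[c:9]1[cH:11]ccc[c:1]1-[c:2]1[cH:4]cc(cc1)CNc1c2c(cc(c1)C(F)(F)F)CCCC2)=O`

A four-membered ring with carbonyl groups and a hydroxy group is joined by the bond C8-C9 to a benzene ring, and that benzene ring carries another aryl ring at C1. You asked what it takes for those joined rings to swing past each other. Here is the molecule: `[O:5]=[c:3]1c([c:6]([OH:10])[c:8]1-[c:9]1[cH:11]ccc[c:1]1-[c:2]1[cH:4]cc(cc1)CNc1c2c(cc(c1)C(F)(F)F)CCCC2)=O`. The moving part is C8-C9. The motion is the passage of two linked aromatic rings through one plane. Of the four atoms beside the axis, C3 bears a carbonyl oxygen, C6 bears a hydroxy group, C11 bears a hydrogen and C1 bears an aryl ring. Through a methylene and amine link opposite C2, the aryl ring reaches a benzene ring fused to a six-membered carbon ring, and that benzene ring bears a trifluoromethyl group. Both geometries and energies stem from OrbMol v2, a neural network potential.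

The forecaster, with only the drawing in hand, reasoned that the electron-poor small ring would draw electrons from the benzene ring, and that this conjugation across C8-C9 would favour flatness. The forecaster also noted that a four-membered ring splays its outward bonds widely, leaning C3 and C6 away from the benzene ring and making the clash much weaker than in a comparable biphenyl. On the C11 side, H11 seemed to meet C6 and O10 only gently, perhaps with a faint attraction to the oxygen, while the hydroxyl hydrogen pointed away. On the other side, the forecaster saw the aryl ring at C1 standing almost square to its parent, its ipso carbon C2 pressing on C3 and O5 in the flat form, though O5 could rest against that ring's face and the ring could tilt further. A moderate twist at the start therefore seemed likely, rather than rings standing square to each other. The passage, the forecaster judged, would cost only the leftover strain between C2 and the carbonyl, largely repaid by better conjugation and eased by in-plane bending at C8 and C9, leaving a small barrier.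

Now for what the calculation found, starting at the top of the path. At the saddle point C6 faces C11 and C3 faces C1. At the transition state the dihedral angle C6-C8-C9-C1 comes to -177°. The twist about C8-C9 reads 4° in the transition structure, against about 40° in the first minimum and about 35° in the second minimum. On the twist at the start the forecaster said 32°, which is about 8° too narrow. The potential approximates ωB97M-V/def2-TZVPD. Look next at the joint itself. C8-C9 keeps the value 1.46 Å from start to end. The angle C6-C8-C9 reads 130° at the saddle, against 134° in the first minimum and 133° in the second minimum. Then come the contacts on each edge. On the edge where C6 faces C11, the closest contact at the saddle point is O10···H11 at 2.30 Å. At the saddle point, where C3 meets C1, O5···C2 is down to 2.95 Å. A turn about C1-C2 comes with the motion. Now for your question. Values are gas-phase electronic energy, measured from the first minimum. The passage takes a climb of 3.6 kcal/mol to the saddle point. The path started from a single initial conformer. For the barrier the guess was 2.0 kcal/mol, 1.6 kcal/mol too low. The second minimum sits 1.9 kcal/mol above the first, and that leaves a return barrier of 1.7 kcal/mol. The path has a sibling as well, with the benzene ring entering the other way round. The passage with C6 facing C1 was not computed.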